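The forecaster could see the two structures, the bonds that change, the level and the medium; it could see no number from the calculation, neither an energy nor a length nor a bond order. The reaction as drawn is `Clc1cccc([C:10]([CH:5]=[C:4]=[O:7])=[O:8])c1.C[CH:6]=[O:1]>>C[C@H:6]1[O:8][C:10](c2cccc(Cl)c2)=[CH:5][C:4](=[O:7])[O:1]1`. As drawn, from left to right, this step is a [4+2] cycloaddition of an alpha-oxoketene with a carbonyl compound to a 1,3-dioxin-4-one. Partner A is `[O:7]=[C:4]=[CH:5][C:10](=[O:8])c1cccc(Cl)c1`, which bears C4, C5, O7, O8 and C10, and partner B is `C[CH:6]=[O:1]`, which bears O1 and C6.

Partner A carries a ketene unit, with O7 doubly bonded to C4 and C4 doubly bonded to C5. C5 holds one hydrogen and is joined to the ketone carbon C10, which bears O8 and a chlorinated aryl ring. Partner B is an aldehyde: C6 carries a methyl group and a hydrogen and is doubly bonded to O1. Two bonds form, O8-C6 and C4-O1. The drawn product holds a six-membered ring with two oxygens in it. That ring runs through O8, C10, C5, C4, O1 and C6, with the aryl group on C10, the methyl group on C6 and O7 outside the ring as the carbonyl oxygen on C4. In the drawn product O8-C10, C5-C4 and C6-O1 each drop to a single bond, and C10-C5 rises to a double bond.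

The forecaster reasoned that partner A would act as the four-atom unit and that the carbonyl of partner B would act as the two-atom unit. It reasoned that C4 would be a hard, strongly electrophilic site with a low-lying empty orbital in the plane. It judged that O1 would be the nucleophilic end of the aldehyde carbonyl and that this pairing would drive the step. The forecaster thought that the aryl group on C10 would keep the enone part electron-poor and help the attack of O1. The forecaster expected the C4-O1 contact to be short at the saddle point. The forecaster thought that the lone pair on O8 would be a weak partner for the aldehyde carbon C6, and it expected O8-C6 to be still long there. Ring closure at that second bond should be slight, and the transition state as a whole should therefore be early. The forecaster reasoned that the in-plane orbital would keep the geometric distortion small. It also reasoned that the entropic cost would already be paid in a barrier counted from the preformed complex. Both points should hold the barrier down. The forecaster guessed a figure for that barrier and for each of the two lengths.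

The first question for the calculation is how high the climb from the complex is. What follows is free energy (low modes after Grimme, 1 atm) at B3LYP-D3(BJ)/def2-TZVP on geometries from B3LYP-D3(BJ)/def2-SVP in the gas phase wherever nothing else is named, with each barrier counted from the complex of the two partners. With the saddle point and the minima on both sides kept as optimised at B3LYP-D3(BJ)/def2-SVP, the barrier in free energy (low modes after Grimme, 1 atm) above the complex of the two partners in the gas phase comes to 7.3 kcal/mol at B3LYP-D3(BJ)/def2-SVP, 8.2 kcal/mol at B3LYP/6-31G(d), 10.6 kcal/mol at ωB97M-V/def2-TZVP, 9.3 kcal/mol at ωB97X-D/def2-SVP and 9.1 kcal/mol at B3LYP-D3(BJ)/def2-TZVP. The blind forecast of 13.0 kcal/mol for the barrier in free energy (low modes after Grimme, 1 atm) above the complex of the two partners at B3LYP-D3(BJ)/def2-TZVP//B3LYP-D3(BJ)/def2-SVP in the gas phase lies 3.9 kcal/mol over the calculated value. Past the saddle point the path runs on to the product, with a -14.2 kcal/mol reaction energy in free energy (low modes after Grimme, 1 atm) between the minima at the two ends of the path at B3LYP-D3(BJ)/def2-TZVP//B3LYP-D3(BJ)/def2-SVP in the gas phase.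

The next question is geometry. The new ring closes with O8-C6 at 1.43 Å at the product end of the path and C4-O1 at 1.38 Å. Back at the saddle point, the optimised structure has O8-C6 at 2.31 Å at the transition state. The forecast of 2.45 Å for O8-C6 is 0.14 Å longer than the calculated value and counts as a hit. For the bond at the ketene carbon, the saddle point has C4-O1 at 2.08 Å. The forecast of 1.80 Å for C4-O1 is 0.28 Å shorter than the calculated value.

By bond order is meant the Wiberg bond order in the IAO basis, by charge the IAO charge, at B3LYP-D3(BJ)/def2-SVP. The bond order of C4-O1 at the transition state, 0.21, is larger than that of O8-C6, 0.11. In the bonds that the two partners bring along, the saddle point carries C6-O1 with a bond order of 1.74 at the transition state, O8-C10 with a bond order of 1.64 and C5-C4 with a bond order of 1.48. Alongside them stand C10-C5 with a bond order of 1.17 and O7-C4 with a bond order of 2.05. The forming pair has a synchronicity of 0.67 at the transition state. O8-C6 stands at 10% of its change in bond order at the transition state, and C4-O1 stands at 21% of its change in bond order. On average the two forming bonds stand at 16% of their change in bond order. On the look of the saddle point, the blind forecast that the transition state would be early holds: the saddle point is early.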